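In the azide `COC(=O)[N:1]=[N+:7]=[N-:4]`, N1 carries the ester group, N7 stands in the middle of the three nitrogens and N4 is the free end. In the alkene `O=C(C(F)(F)F)[CH:6]=[CH2:8]`, C6 bears a ketone carbonyl with a trifluoromethyl group on it, while C8 is a bare methylene end. The product `COC(=O)[N:1]1[N:7]=[N:4][CH2:8][C@H:6]1C(=O)C(F)(F)F` shows what has to be made: the new bonds N1-C6 and N4-C8 form, and a ring of five atoms closes through N1, N7, N4, C8 and C6.

As drawn, from left to right, this step is a 1,3-dipolar cycloaddition of an azide to an alkene.

The forecaster reasoned that the ester group leaves the azide electron-poor and that the trifluoroacetyl group does the same to the alkene. It judged the two partners electronically mismatched. It concluded that neither frontier-orbital pairing would be especially favourable. It expected a further cost at N1, mistakenly supposing that conjugation with the ester carbonyl would be given up, though N1 is still conjugated with that carbonyl in the product. For the overall energy change, the forecaster argued that exchanging two pi bonds for two new bonds in a ring of five atoms should release energy. It expected that release to be tempered by the lost conjugation at C6.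

Energies need a common footing: unless something else is named, barriers are counted from the separated molecules and given in electronic energy, in the gas phase, at ωB97M-V/def2-TZVP//B3LYP-D3(BJ)/def2-SVP. On that footing the calculation finds a barrier of 19.4 kcal/mol at ωB97M-V/def2-TZVP//B3LYP-D3(BJ)/def2-SVP in the gas phase, in electronic energy, above the separated molecules. On the height of this saddle point, the blind forecast of 21.0 kcal/mol for the barrier in electronic energy above the separated molecules at ωB97M-V/def2-TZVP//B3LYP-D3(BJ)/def2-SVP in the gas phase proved 1.6 kcal/mol too high, which counts as a hit.

The same saddle point can now be read in other kinds of energy. Zero-point energy enters with a barrier of 20.5 kcal/mol at ωB97M-V/def2-TZVP//B3LYP-D3(BJ)/def2-SVP in the gas phase, in electronic energy with zero-point energy, above the separated molecules. Enthalpy comes next, with a barrier of 19.9 kcal/mol at ωB97M-V/def2-TZVP//B3LYP-D3(BJ)/def2-SVP in the gas phase, in enthalpy, above the separated molecules. Free energy then brings a barrier of 34.0 kcal/mol at ωB97M-V/def2-TZVP//B3LYP-D3(BJ)/def2-SVP in the gas phase, in free energy (harmonic, 1 atm), above the separated molecules.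

The treatment of low modes after Grimme gives each vibration an entropy between that of a harmonic oscillator and that of a free rotor, the softer the vibration the closer to the rotor, while zero-point energy and enthalpy stay harmonic. This treatment yields a barrier of 34.7 kcal/mol at ωB97M-V/def2-TZVP//B3LYP-D3(BJ)/def2-SVP in the gas phase, in free energy (low modes after Grimme, 1 atm), above the separated molecules. A change of standard state gives a barrier of 32.1 kcal/mol at ωB97M-V/def2-TZVP//B3LYP-D3(BJ)/def2-SVP in the gas phase, in free energy (harmonic, 1 M), above the separated molecules. With the low modes treated after Grimme, that standard state gives a barrier of 32.8 kcal/mol at ωB97M-V/def2-TZVP//B3LYP-D3(BJ)/def2-SVP in the gas phase, in free energy (low modes after Grimme, 1 M), above the separated molecules.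

There remains the question of where the count begins. Taking the complex of the two partners as the start, the calculation places a barrier of 25.1 kcal/mol at ωB97M-V/def2-TZVP//B3LYP-D3(BJ)/def2-SVP in the gas phase, in electronic energy, above the complex of the two partners. Counted from the complex of the two partners the barrier in electronic energy at B3LYP-D3(BJ)/def2-SVP in the gas phase is 8.7 kcal/mol higher than counted from the separated molecules. One caution: in a basis of this size each partner borrows the other's basis functions once the two are close, which lowers the complex and the transition state by a few kcal/mol against the separated molecules (basis-set superposition).

Where does the step lead? The path ends with a reaction energy of -19.5 kcal/mol at ωB97M-V/def2-TZVP//B3LYP-D3(BJ)/def2-SVP in the gas phase, in electronic energy, between the minima at the two ends of the path. Its counterpart stands at a reaction energy of -15.9 kcal/mol at B3LYP-D3(BJ)/def2-SVP in the gas phase, in electronic energy, between the minima at the two ends of the path. The separated species give a reaction energy of -27.9 kcal/mol at ωB97M-V/def2-TZVP//B3LYP-D3(BJ)/def2-SVP in the gas phase, in electronic energy, between the separate, relaxed molecules of the two sides. The blind forecast of -27.0 kcal/mol for the reaction energy in electronic energy between the separate, relaxed molecules of the two sides at ωB97M-V/def2-TZVP//B3LYP-D3(BJ)/def2-SVP in the gas phase proved 0.9 kcal/mol too high, which counts as a hit.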